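`CC/[CH:5]=[S+:9]/[O-:8].CC(=O)[C:2]#[CH:4]`

The ring of atoms in which the bonds change has five members, C5, S9, O8, C2 and C4, and this case is best read from that ring outward. The reaction is drawn as `CC/[CH:5]=[S+:9]/[O-:8].CC(=O)[C:2]#[CH:4]>>CC[C@@H:5]1[S:9][O:8][C:2](C(C)=O)=[CH:4]1`. The step drawn here, read from left to right, is a 1,3-dipolar cycloaddition of a sulfine (a thiocarbonyl oxide) to an alkyne.

The sulfine `CC/[CH:5]=[S+:9]/[O-:8]` supplies three of the ring atoms in a row: C5 carries an ethyl group and one hydrogen and is double-bonded to S9, S9 bears the formal positive charge, and O8, bound to S9, bears the formal negative charge. The alkyne `CC(=O)[C:2]#[CH:4]` supplies the remaining two: C2 and C4 are joined by a triple bond, C4 carries a hydrogen, and C2 carries the acetyl group. The product is drawn as `CC[C@@H:5]1[S:9][O:8][C:2](C(C)=O)=[CH:4]1`. Two bonds form, C5-C4 and O8-C2, and each joins one end of the sulfine to one end of the alkyne. C5-S9 drops to a single bond. C4-C2 is triple in the alkyne and double in the drawn product, which is neutral, with no formal charge on S9 or O8.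

The drawing leaves open where the transition state lies on the path and how the two new bonds divide the change between them. Two conventions apply from here on. Barriers are counted from the complex of the two partners; unless something else is named they are given in electronic energy, in the gas phase, at B3LYP-D3(BJ)/def2-SVP. The bond orders are of Wiberg's kind, in the IAO basis.

The two bonds to watch are C5-C4 and O8-C2. Where does the transition state lie? The transition state comes at 32% of the stretch of the path in which the bonds change. The atom pairs to read are C5 with C4 and O8 with C2. In the calculation, at 32% of the stretch of the path in which the bonds change the electronic energy at B3LYP-D3(BJ)/def2-SVP in the gas phase is 15.0 kcal/mol above the complex of the two partners, with C5-C4 at 2.08 Å (bond order 0.41), O8-C2 at 2.40 Å (0.20). The climb to the saddle point comes out as a 15.0 kcal/mol barrier in electronic energy above the complex of the two partners at B3LYP-D3(BJ)/def2-SVP in the gas phase. Beside it stands a 23.0 kcal/mol barrier in electronic energy above the complex of the two partners at ωB97M-V/def2-TZVP//B3LYP-D3(BJ)/def2-SVP in the gas phase.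

Two bonds are being made in a single ring. Do they change together, or one after the other? Along the path C5-C4 changes before O8-C2. Which of them has come further by the transition state? At the transition state, C5-C4 is further along than O8-C2. How far along is the transition state, judged by bond order? The two forming bonds have made 29% of their change in bond order at the transition state, on average: by that measure (under 40% early, over 60% late) it is early; where it lies on the way, in per cent of the stretch, is another measure. At what place on the path does each new bond reach the midpoint of its change? C5-C4 reaches half of its change at 37% of the stretch of the path in which the bonds change, and O8-C2 reaches half of its change at 64% of that stretch. The path runs in one stage.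

The pairs C5 with C4 and O8 with C2 now come up for reading again. Then, at 97% of the stretch of the path in which the bonds change the electronic energy at B3LYP-D3(BJ)/def2-SVP in the gas phase is 37.0 kcal/mol below the complex of the two partners, with C5-C4 at 1.54 Å (bond order 0.99), O8-C2 at 1.46 Å (0.96). The point at 97% of that stretch is not the path's end: its energy stands 24.2 kcal/mol above the minimum at the product end of the path. The step has a -61.2 kcal/mol reaction energy in electronic energy between the minima at the two ends of the path at B3LYP-D3(BJ)/def2-SVP in the gas phase. A basis as small as def2-SVP describes oxidised sulfur poorly. With the geometries unchanged, a better level, ωB97M-V/def2-TZVP, gives this step a reaction energy of -50.6 kcal/mol.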